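Six atoms make up the ring in which the bonds change at the saddle point, and the drawn reaction names them: `CO[c:4]1o[cH:6][cH:7][cH:3]1.COCC[CH:2]=[O:9]>>COCC[C@H:2]1[C@@:4]2(OC)O[C@H:6]([CH:7]=[CH:3]2)[O:9]1`. I read them off. C4, C3, C7 and C6 belong to the five-membered ring, and C4 bears the methoxy group. C2 and O9 are the carbon and the oxygen of the aldehyde group. Two bonds form: C4-C2 and C6-O9. C4-C3 drops to a single bond. C7-C6 drops to a single bond. C3-C7 rises to a double bond. C2-O9 drops to a single bond. That settles the bookkeeping. As drawn, from left to right, this step is a hetero-Diels-Alder reaction of a diene with a heterodienophile. The transition state is exo.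

Now the energies. The saddle point and the minima on both sides were optimised at B3LYP-D3(BJ)/def2-SVP. Every other level here is a single point on those geometries. Three things are open. How high is the barrier? What does the reaction energy come to? How far does each number differ from level to level?

I start with the level that found the geometries. Unless something else is named, barriers are counted from the separated molecules and given in electronic energy, in the gas phase, at B3LYP-D3(BJ)/def2-SVP. The calculation gives a barrier of 25.1 kcal/mol at B3LYP-D3(BJ)/def2-SVP in the gas phase, in electronic energy, above the separated molecules. For the two sides I get a reaction energy of 2.3 kcal/mol at B3LYP-D3(BJ)/def2-SVP in the gas phase, in electronic energy, between the separate, relaxed molecules of the two sides. These are my reference numbers.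

Next I strip the dispersion term away and keep the basis set. That leaves B3LYP/def2-SVP. What does the barrier come to here? I get a barrier of 33.1 kcal/mol at B3LYP/def2-SVP//B3LYP-D3(BJ)/def2-SVP in the gas phase, in electronic energy, above the separated molecules. The two sides come out with a reaction energy of 9.7 kcal/mol at B3LYP/def2-SVP//B3LYP-D3(BJ)/def2-SVP in the gas phase, in electronic energy, between the separate, relaxed molecules of the two sides. At B3LYP-D3(BJ)/def2-SVP, in electronic energy, the D3(BJ) dispersion term lowers the barrier, counted from the separated molecules, by 8.0 kcal/mol.

Now the basis set. I keep the dispersion term and turn to B3LYP-D3(BJ)/def2-TZVP. This step brings a barrier of 29.6 kcal/mol at B3LYP-D3(BJ)/def2-TZVP//B3LYP-D3(BJ)/def2-SVP in the gas phase, in electronic energy, above the separated molecules. Between the two sides I find a reaction energy of 7.6 kcal/mol at B3LYP-D3(BJ)/def2-TZVP//B3LYP-D3(BJ)/def2-SVP in the gas phase, in electronic energy, between the separate, relaxed molecules of the two sides. Set against B3LYP-D3(BJ)/def2-SVP, B3LYP-D3(BJ)/def2-TZVP//B3LYP-D3(BJ)/def2-SVP raises the barrier, counted from the separated molecules, by 4.5 kcal/mol; both barriers are in electronic energy in the gas phase.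

Then the other functionals, each with the basis set of the reference level. I take PBE0-D3(BJ)/def2-SVP next. It gives a barrier of 21.8 kcal/mol at PBE0-D3(BJ)/def2-SVP//B3LYP-D3(BJ)/def2-SVP in the gas phase, in electronic energy, above the separated molecules. For the two sides I note a reaction energy of -4.9 kcal/mol at PBE0-D3(BJ)/def2-SVP//B3LYP-D3(BJ)/def2-SVP in the gas phase, in electronic energy, between the separate, relaxed molecules of the two sides. Set against B3LYP-D3(BJ)/def2-SVP, PBE0-D3(BJ)/def2-SVP//B3LYP-D3(BJ)/def2-SVP lowers the barrier, counted from the separated molecules, by 3.3 kcal/mol; both barriers are in electronic energy in the gas phase.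

One level remains: ωB97X-D/def2-SVP. Here I get a barrier of 26.9 kcal/mol at ωB97X-D/def2-SVP//B3LYP-D3(BJ)/def2-SVP in the gas phase, in electronic energy, above the separated molecules. The two sides come out with a reaction energy of -1.3 kcal/mol at ωB97X-D/def2-SVP//B3LYP-D3(BJ)/def2-SVP in the gas phase, in electronic energy, between the separate, relaxed molecules of the two sides. Set against B3LYP-D3(BJ)/def2-SVP, ωB97X-D/def2-SVP//B3LYP-D3(BJ)/def2-SVP raises the barrier, counted from the separated molecules, by 1.8 kcal/mol; both barriers are in electronic energy in the gas phase. Outside that comparison, ωB97M-V/def2-TZVP, which benchmarks usually find more accurate, gives this step a barrier of 27.5 kcal/mol and a reaction energy of -1.6 kcal/mol on the same geometries.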